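`CNC(=O)[CH2:3]/[CH:6]=[CH:7]\[CH:4]=[CH2:1]`

Which atoms change their bonds in this step, and what should I allow for on its barrier?

Let us begin with what sits at the reacting atoms as drawn. C3 is a methylene carbon: it bears two hydrogens, one of them named H3, and it is bonded to the carbonyl carbon of an amide whose nitrogen carries one methyl group and one hydrogen. At the other end of the chain, C1 is a terminal methylene carbon, doubly bonded to C4. The reaction as drawn, with its labels, is `CNC(=O)[CH2:3]/[CH:6]=[CH:7]\[CH:4]=[CH2:1]>>CNC(=O)/[CH:3]=[CH:6]/[CH:7]=[CH:4]\[CH3:1]`. The step drawn here, read from left to right, is a [1,5]-sigmatropic hydrogen shift.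

The reactant is an open-chain amide in which C3, C6, C7, C4 and C1 form an unbranched run of five carbons. Two carbon-carbon double bonds stand in that run, C6-C7 and C4-C1, joined by the single bond C7-C4. C6, C7 and C4 each bear one hydrogen and no other substituent. The double bond C6-C7 is drawn cis, with C3 and C4 on the same side.

H3 moves from C3 to C1: the H3-C3 bond breaks and the H3-C1 bond forms. Along the carbon run, C3-C6 rises to a double bond and C7-C4 rises to a double bond, while C6-C7 drops to a single bond and C4-C1 drops to a single bond. The amide group keeps its bonds on both sides of the arrow.

In the product, `[CH3:1]/[CH:4]=[CH:7]\[CH:6]=[CH:3]\C(=O)NC`, C1 is a methyl group holding the former H3, and C3 bears one hydrogen and the amide carbonyl. The new double bonds are C3-C6, drawn trans, and C7-C4, drawn cis.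

On geometries from B3LYP-D3(BJ)/def2-SVP throughout: electronic energies in the gas phase, with barriers from the reactant at its lowest located minimum. The barrier of this step: 33.8 kcal/mol at B3LYP-D3(BJ)/def2-SVP; 35.5 kcal/mol at B3LYP-D3(BJ)/def2-TZVP; the move, +1.7 kcal/mol. For that change the class's median is +1.4 kcal/mol over 502 steps computed alike; eight of ten lie between +0.7 kcal/mol and +1.9 kcal/mol; this step lies inside that span. What to allow for on a next step of this class computed alike: 0.7 kcal/mol around the barrier at B3LYP-D3(BJ)/def2-SVP with the class's median added, as in eight of ten or more of these steps. For this step too the sum came within the allowance: 35.2 kcal/mol, 0.3 kcal/mol from its barrier at B3LYP-D3(BJ)/def2-TZVP.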